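`c1cc([C@@H:8]([F:1])[CH2:4][SiH3:9])ccn1>>[F:1][SiH3:9].c1cc([CH:8]=[CH2:4])ccn1`

`CC(C)(C)[C@@H:8]([F:1])[CH2:4][SiH3:9]>>CC(C)(C)[CH:8]=[CH2:4].[F:1][SiH3:9]`

The two reactions drawn here belong to one class: read from left to right, each is a four-centre beta-elimination of a 2-substituted ethylsilane.

Single change between the two: the group on C8. The 4-pyridyl member carries a pyridine ring there, bonded through the ring carbon opposite the nitrogen; the tert-butyl member carries a quaternary carbon with three methyl groups. Everything else in the two drawings is identical. Each molecule is a substituted ethylsilane with a two-carbon chain, C8 and C4. C8 holds F1, one hydrogen and the varied group. C4 is a methylene bearing the silyl group through Si9. So fluorine and silicon sit on neighbouring carbons.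

Bond changes, the same for both members: Si9-F1 forms, Si9-C4 breaks, C8-F1 breaks, and C4-C8 rises to a double bond. The reacting atoms are F1, C8, C4 and Si9. The varied group is bonded directly to C8, so it sits on a reacting atom, one that gives up F1 and ends in the double bond. Nothing inside the pyridine ring or the tert-butyl group forms or breaks. Products in both reactions: fluorosilane, from F1 and the silyl group, plus an alkene with C4 as its terminal methylene, double-bonded to C8, which keeps its hydrogen and the 4-pyridyl or tert-butyl group.

The zero of both barriers is the reactant at its lowest located minimum; one set of geometries, from B3LYP-D3(BJ)/def2-SVP, serves both levels; at 1.0 kcal/mol or less a gap counts as too close to call; the numbers compared are electronic energies in the gas phase.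

The barriers at B3LYP/def2-SVP are 33.6 kcal/mol for the 4-pyridyl member and 33.3 kcal/mol for the tert-butyl member; with 0.3 kcal/mol between the two, the barriers are too close to call.

At B3LYP-D3(BJ)/def2-SVP, the 4-pyridyl member has a barrier of 33.5 kcal/mol and the tert-butyl member one of 32.2 kcal/mol; between the two lies a gap of 1.3 kcal/mol, the tert-butyl member being the lower.

The 4-pyridyl member's barrier moves by -0.1 kcal/mol from B3LYP/def2-SVP to B3LYP-D3(BJ)/def2-SVP, the tert-butyl member's by -1.1 kcal/mol; the gap between the two, counted as the tert-butyl member's barrier less the 4-pyridyl member's, changes from -0.3 kcal/mol to -1.3 kcal/mol, by 1.0 kcal/mol.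

Taking the counted pairs of the class together, 174 pairs of 131 reactions, by size, the median move is 0.4 kcal/mol for a barrier and 0.4 kcal/mol for a gap, and eight gaps of ten move by 0.8 kcal/mol or less; the order that is called at B3LYP/def2-SVP, in 136 pairs, stands at B3LYP-D3(BJ)/def2-SVP in 131, is turned round in none and is too close to call in 5; the count takes in this pair too.

Should a further pair of this class come up, the gap at B3LYP/def2-SVP carries over to B3LYP-D3(BJ)/def2-SVP as it is, within 0.8 kcal/mol in eight cases of ten; a single barrier moves no further here than a gap: 0.4 kcal/mol in the median against 0.4 kcal/mol; these numbers leave aside how near either level comes to the truth.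

For this pair the gap's move is 1.0 kcal/mol: beyond the 0.8 kcal/mol that covers eight cases of ten; the order of the two is too close to call at B3LYP/def2-SVP and called at B3LYP-D3(BJ)/def2-SVP, with the tert-butyl member the lower.

How often such an estimate holds was counted on some computed cases of the class; for further cases it may hold less often.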